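Notes to self: read the drawing first, for what sits on or next to the reacting atoms in `CC[C:4]#[N+:9][CH2-:1].C/[CH:7]=[CH:3]/C=O>>CC[C:4]1=[N:9][CH2:1][C@H:7](C)[C@H:3]1C=O`. The step drawn here, read from left to right, is a 1,3-dipolar cycloaddition of a nitrile ylide to an alkene.

The ylide, `CC[C:4]#[N+:9][CH2-:1]`, is a chain of three atoms: C1, N9, C4. C1 is a methylene end with two hydrogens and a formal negative charge. N9, in the middle, has the formal positive charge, with a single bond to C1 and a triple bond to C4. C4 carries the ethyl group. The alkene is crotonaldehyde, `C/[CH:7]=[CH:3]/C=O`, drawn trans. C7 carries the methyl group and one hydrogen. C3 carries the formyl group and one hydrogen, with the carbonyl carbon attached directly to it.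

Two bonds form in this step. C4-C3 is a new bond, joining the ethyl-bearing end of the ylide to the formyl-bearing alkene carbon. C1-C7 is the other new bond, joining the methylene end to the methyl-bearing alkene carbon. C3-C7 drops to a single bond. In the transition state of this step the formyl group's C=O is s-trans to the reacting C3-C7 double bond.

The product, `CC[C:4]1=[N:9][CH2:1][C@H:7](C)[C@H:3]1C=O`, carries no formal charges, and what is new in it is a ring of five atoms, four carbons and one nitrogen: C1, N9, C4, C3, C7. C4 has its ethyl group and now a double bond to N9, and C1 is a ring methylene between N9 and C7. C7, with its methyl group, and C3, with its formyl group, are both drawn as stereocentres.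

Barriers from the complex of the two partners, in electronic energy, in the gas phase, on geometries optimised at B3LYP-D3(BJ)/def2-SVP. At B3LYP-D3(BJ)/def2-SVP the saddle point lies 2.0 kcal/mol below the separated molecules and above the complex to which they first bind, 7.0 kcal/mol below them: the barriers here count from that complex. One caution: in a basis of this size each partner borrows the other's basis functions once the two are close, which lowers the complex and the transition state by a few kcal/mol against the separated molecules (basis-set superposition). This step's barrier reads 5.0 kcal/mol at B3LYP-D3(BJ)/def2-SVP and 6.2 kcal/mol at ωB97M-V/def2-TZVP, a move by +1.2 kcal/mol. The 193 steps of its class computed alike show +1.3 kcal/mol in the median for that change, eight of ten between +0.5 kcal/mol and +1.9 kcal/mol: this step lies inside that span. Add the class's median to a barrier at B3LYP-D3(BJ)/def2-SVP: in eight of ten or more of these steps the sum lay within 0.8 kcal/mol of the barrier at ωB97M-V/def2-TZVP; on a next step of the class allow for as much. For this step the sum is 6.3 kcal/mol and the barrier at ωB97M-V/def2-TZVP 6.2 kcal/mol: 0.1 kcal/mol apart, within the allowance; with nothing added the two barriers lie 1.2 kcal/mol apart; this step is one of the 193 steps counted.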